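Student: If a paper quotes a barrier for this ring closure, how much does that number depend on the level that was used?

Tutor: Let us begin with the bonds. In `C/[CH:6]=[CH:1]\[C:7](O)=[C:3](\N)O` the chain runs C6, C1, C7, C3. The bond C3-C6 forms and closes the chain to `C[C@H:6]1[CH:1]=[C:7](O)[C@:3]1(N)O`. C3-C7 drops to a single bond, C7-C1 rises to a double bond, and C1-C6 drops to a single bond. C3 carries the amino group and a hydroxyl group, C7 carries the other hydroxyl group, and C6 carries the methyl group. At the saddle point the reacting atoms form a ring of four atoms.

Now your question splits into smaller ones. How high is the climb to that saddle point? Where does the product lie against the reactant? How does each answer move when the level changes while the structures stay as they were optimised? For that we need a convention: the level is B3LYP-D3(BJ)/def2-SVP in the gas phase and the energies are given in electronic energy, unless something else is named; a barrier is counted from the minimum at the reactant end of the path.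

The calculation gives a barrier in electronic energy above the minimum at the reactant end of the path at B3LYP-D3(BJ)/def2-SVP in the gas phase that comes to 45.6 kcal/mol. For the closed ring it gives a reaction energy of 10.2 kcal/mol in electronic energy between the minima at the two ends of the path at B3LYP-D3(BJ)/def2-SVP in the gas phase.

From here on the structures are kept as they are, and nothing is optimised again. Take the level nearest in name, with the same basis set. The calculation gives a barrier in electronic energy above the minimum at the reactant end of the path at B3LYP/def2-SVP//B3LYP-D3(BJ)/def2-SVP in the gas phase that comes to 46.5 kcal/mol, and going from B3LYP-D3(BJ)/def2-SVP to B3LYP/def2-SVP//B3LYP-D3(BJ)/def2-SVP, in electronic energy in the gas phase, moves the barrier, counted from the minimum at the reactant end of the path, by 0.9 kcal/mol, which counts as about the same. Beside it stands a reaction energy of 10.4 kcal/mol in electronic energy between the minima at the two ends of the path at B3LYP/def2-SVP//B3LYP-D3(BJ)/def2-SVP in the gas phase.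

Next come the two levels with the other basis set. What does the one named after Minnesota give? The calculation gives a barrier in electronic energy above the minimum at the reactant end of the path at M06-2X/def2-TZVP//B3LYP-D3(BJ)/def2-SVP in the gas phase that comes to 48.3 kcal/mol. Set against the starting value, going from B3LYP-D3(BJ)/def2-SVP to M06-2X/def2-TZVP//B3LYP-D3(BJ)/def2-SVP, in electronic energy in the gas phase, raises the barrier, counted from the minimum at the reactant end of the path, by 2.7 kcal/mol. For the two ends of the path it gives a reaction energy of 7.6 kcal/mol in electronic energy between the minima at the two ends of the path at M06-2X/def2-TZVP//B3LYP-D3(BJ)/def2-SVP in the gas phase.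

One level remains. Here the calculation gives a barrier in electronic energy above the minimum at the reactant end of the path at ωB97M-V/def2-TZVP//B3LYP-D3(BJ)/def2-SVP in the gas phase that comes to 46.7 kcal/mol, and going from B3LYP-D3(BJ)/def2-SVP to ωB97M-V/def2-TZVP//B3LYP-D3(BJ)/def2-SVP, in electronic energy in the gas phase, raises the barrier, counted from the minimum at the reactant end of the path, by 1.1 kcal/mol. For the product against the reactant the calculation gives a reaction energy of 5.1 kcal/mol in electronic energy between the minima at the two ends of the path at ωB97M-V/def2-TZVP//B3LYP-D3(BJ)/def2-SVP in the gas phase.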